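`[CH:6]#[N+:4][CH2-:9].COC[C:7]#[CH:1]>>COC[C:7]1=[CH:1][CH:6]=[N:4][CH2:9]1`

`[CH:6]#[N+:4][CH2-:9].CCO[C:7]#[CH:1]>>CCO[C:7]1=[CH:1][CH:6]=[N:4][CH2:9]1`

The two reactions shown share their class: either one, taken from left to right as drawn, is a 1,3-dipolar cycloaddition of a nitrile ylide to an alkyne.

Same in the methoxymethyl member and the ethoxy member: the left-hand side pairs the nitrile ylide, a chain of C6, N4 and C9 with a positive charge on N4 and a negative one on C9, with a terminal alkyne whose triple bond joins C7 and C1, C1 carrying a hydrogen. The right-hand side is one neutral molecule with a five-membered ring. Its ring runs C7, C1, C6, N4, C9 and back to C7. Two bonds are new: C6-C1 forms and C9-C7 forms. No bond is gone as drawn. C1-C7 is triple on the left and double on the right, and the ylide's triple bond appears as a double bond in the ring. The changed group stands on C7 on both sides, an atom whose bonds change: the methoxymethyl member has it attached through its methylene carbon, the ethoxy member through its oxygen.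

The four numbers rest on the structures optimised at B3LYP-D3(BJ)/def2-SVP; lower means more negative or less positive, and a lower member is named only where the two differ by more than 1.0 kcal/mol; gas phase and electronic energy are common to the four reaction energies; for both members the reaction energy is taken between the separate, relaxed molecules of the two sides, right-hand side less left-hand side.

At M06-2X/def2-TZVP the reaction energy of the methoxymethyl member is -92.4 kcal/mol and that of the ethoxy member -101.9 kcal/mol; the difference comes to 9.5 kcal/mol, and the lower value belongs to the ethoxy member.

At ωB97M-V/def2-TZVP the methoxymethyl member shows a reaction energy of -96.6 kcal/mol, the ethoxy member one of -106.6 kcal/mol; the two differ by 10.0 kcal/mol, with the ethoxy member the lower.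

Subtracting the methoxymethyl member's reaction energy from the ethoxy member's gives the energy of a formal exchange: the ethoxy member's reaction forwards, the methoxymethyl member's backwards.

The step from M06-2X/def2-TZVP to ωB97M-V/def2-TZVP changes the reaction energy of the methoxymethyl member by -4.2 kcal/mol and that of the ethoxy member by -4.7 kcal/mol: the difference goes from -9.5 kcal/mol to -10.0 kcal/mol, a change of 0.5 kcal/mol.

From 305 reactions of this class 330 pairs were formed and counted: by size, reaction energies shift by 4.7 kcal/mol in the median and differences change by 0.2 kcal/mol; eight in ten differences change by no more than 0.5 kcal/mol; a lower member can be named at M06-2X/def2-TZVP in 187 pairs: at ωB97M-V/def2-TZVP the same member is lower in 174, the other in none, and the call is too close in 13; the pairs counted for the class include this pair.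

On a further pair from this class, the difference at M06-2X/def2-TZVP is kept as the estimate at ωB97M-V/def2-TZVP, with 0.5 kcal/mol either way covering eight cases out of ten; the ranking is kept in 174 of 187 ranked pairs; one reaction energy alone shifts by 4.7 kcal/mol in the median, at least double the 0.2 kcal/mol of a difference; what is measured is the change of level, not the error of either level.

For this pair the rule is off by 0.5 kcal/mol, a miss within the 0.5 kcal/mol that covers eight pairs in ten; the ethoxy member stays the lower member, at M06-2X/def2-TZVP and at ωB97M-V/def2-TZVP.

How often such an estimate holds was counted on some computed cases of the class; for further cases it may hold less often.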